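When I read a result like this, I start with the drawing. In `CO[C:3]1=[C:7](OC)[C@H:2](c2ccco2)[C:5]1=O>>CO[C:3](/[C:7](OC)=[CH:2]/c1ccco1)=[C:5]=O`, the four-membered ring on the left has a methoxy group on C3 and another methoxy group on C7, with a double bond joining those two carbons. C5 is the ring's carbonyl carbon, bonded to C3 and to C2. C2 carries one hydrogen and a furan ring. On the right the four-membered ring is gone: C5-C2 breaks, C5-C3 rises to a double bond, C7-C2 rises to a double bond and C3-C7 drops to a single bond. The step drawn here, read from left to right, is an electrocyclic ring opening of a cyclobutenone to a vinylketene.

I want three things from the calculation. How high is the barrier to breaking C5-C2? What energy separates the two ends of the path? And how far do those numbers differ from level to level?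

The saddle point and the minima on both sides were optimised at B3LYP-D3(BJ)/def2-SVP, and every other level is a single point on those geometries. Energies are given in electronic energy at B3LYP-D3(BJ)/def2-SVP in the gas phase, unless something else is named, and a barrier is counted from the minimum at the reactant end of the path. For the ring opening the calculation finds a 20.3 kcal/mol barrier in electronic energy above the minimum at the reactant end of the path at B3LYP-D3(BJ)/def2-SVP in the gas phase. Between the two ends of the path it gives a reaction energy of 10.8 kcal/mol in electronic energy between the minima at the two ends of the path at B3LYP-D3(BJ)/def2-SVP in the gas phase.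

Now keep the functional and swap the basis set, one basis set after another. The next single point brings a 20.0 kcal/mol barrier in electronic energy above the minimum at the reactant end of the path at B3LYP-D3(BJ)/6-31G(d)//B3LYP-D3(BJ)/def2-SVP in the gas phase. Alongside it comes a reaction energy of 11.3 kcal/mol in electronic energy between the minima at the two ends of the path at B3LYP-D3(BJ)/6-31G(d)//B3LYP-D3(BJ)/def2-SVP in the gas phase. Going from B3LYP-D3(BJ)/def2-SVP to B3LYP-D3(BJ)/6-31G(d)//B3LYP-D3(BJ)/def2-SVP, in electronic energy in the gas phase, moves the barrier, counted from the minimum at the reactant end of the path, by 0.3 kcal/mol, which counts as about the same. The other basis set yields a 19.0 kcal/mol barrier in electronic energy above the minimum at the reactant end of the path at B3LYP-D3(BJ)/def2-TZVP//B3LYP-D3(BJ)/def2-SVP in the gas phase. With it stands a reaction energy of 9.1 kcal/mol in electronic energy between the minima at the two ends of the path at B3LYP-D3(BJ)/def2-TZVP//B3LYP-D3(BJ)/def2-SVP in the gas phase. Going from B3LYP-D3(BJ)/def2-SVP to B3LYP-D3(BJ)/def2-TZVP//B3LYP-D3(BJ)/def2-SVP, in electronic energy in the gas phase, lowers the barrier, counted from the minimum at the reactant end of the path, by 1.3 kcal/mol.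

Next the basis set of the geometry's own level stays and the functional changes. That calculation has a 24.5 kcal/mol barrier in electronic energy above the minimum at the reactant end of the path at PBE0-D3(BJ)/def2-SVP//B3LYP-D3(BJ)/def2-SVP in the gas phase. For the two ends it has a reaction energy of 16.7 kcal/mol in electronic energy between the minima at the two ends of the path at PBE0-D3(BJ)/def2-SVP//B3LYP-D3(BJ)/def2-SVP in the gas phase. Going from B3LYP-D3(BJ)/def2-SVP to PBE0-D3(BJ)/def2-SVP//B3LYP-D3(BJ)/def2-SVP, in electronic energy in the gas phase, raises the barrier, counted from the minimum at the reactant end of the path, by 4.2 kcal/mol.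

Two levels remain, and each differs from the geometry's own level in both functional and basis set. The ring opening here costs a 25.1 kcal/mol barrier in electronic energy above the minimum at the reactant end of the path at M06-2X/def2-TZVP//B3LYP-D3(BJ)/def2-SVP in the gas phase. The two ends of the path come with a reaction energy of 12.7 kcal/mol in electronic energy between the minima at the two ends of the path at M06-2X/def2-TZVP//B3LYP-D3(BJ)/def2-SVP in the gas phase. Going from B3LYP-D3(BJ)/def2-SVP to M06-2X/def2-TZVP//B3LYP-D3(BJ)/def2-SVP, in electronic energy in the gas phase, raises the barrier, counted from the minimum at the reactant end of the path, by 4.8 kcal/mol. The final single point carries a 26.7 kcal/mol barrier in electronic energy above the minimum at the reactant end of the path at ωB97X-D/def2-TZVP//B3LYP-D3(BJ)/def2-SVP in the gas phase. Its companion figure is a reaction energy of 16.1 kcal/mol in electronic energy between the minima at the two ends of the path at ωB97X-D/def2-TZVP//B3LYP-D3(BJ)/def2-SVP in the gas phase. Going from B3LYP-D3(BJ)/def2-SVP to ωB97X-D/def2-TZVP//B3LYP-D3(BJ)/def2-SVP, in electronic energy in the gas phase, raises the barrier, counted from the minimum at the reactant end of the path, by 6.4 kcal/mol.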